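`C[O:7][C:2]Cl.COC(OC)[SiH:9](C)C`

Three bonds go on the board: C2-Si9 forms, C2-H9 forms and Si9-H9 breaks. Here is the step as drawn, with labels on the reacting atoms: `C[O:7][C:2]Cl.COC(OC)[SiH:9](C)C>>COC(OC)[Si:9](C)(C)[C@H:2](Cl)[O:7]C`. As drawn, from left to right, this step is an insertion of a singlet carbene into the Si-H bond of a hydrosilane.

Let us read the left side. C2 carries only the chlorine and O7, so it has two bonds as drawn. Si9 holds H9, two methyl groups and a dimethoxymethyl group. On the right, C2 carries four substituents: the chlorine, O7, Si9 and the former H9. Silicon keeps its other three groups.

Between these two ends lies a saddle point, and we want to say how high it is. That sounds like a request for one number. Is it? Where do we count from? Which kind of energy do we quote, and from which method? What happens to the figure when a continuum surrounds the molecules?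

We fix our footing: unless something else is named, barriers are counted from the separated molecules and given in electronic energy, in the gas phase, at ωB97M-V/def2-TZVP//B3LYP-D3(BJ)/def2-SVP. The saddle point of this step has a barrier of 7.9 kcal/mol above the separated molecules, in electronic energy at ωB97M-V/def2-TZVP//B3LYP-D3(BJ)/def2-SVP in the gas phase.

Now we hold the structures still and change only the method. Keeping the structures of the saddle point and of the minima on both sides as B3LYP-D3(BJ)/def2-SVP gave them, the barrier in electronic energy above the separated molecules in the gas phase is 4.9 kcal/mol at B3LYP-D3(BJ)/def2-SVP, 6.4 kcal/mol at B3LYP-D3(BJ)/6-31G(d), 3.7 kcal/mol at PBE0-D3(BJ)/def2-TZVP and 7.9 kcal/mol at ωB97M-V/def2-TZVP. We set two of these beside the method that made the geometries. In electronic energy in the gas phase, the change from B3LYP-D3(BJ)/def2-SVP to B3LYP-D3(BJ)/6-31G(d)//B3LYP-D3(BJ)/def2-SVP raises the barrier, counted from the separated molecules, by 1.5 kcal/mol. In electronic energy in the gas phase, the change from B3LYP-D3(BJ)/def2-SVP to PBE0-D3(BJ)/def2-TZVP//B3LYP-D3(BJ)/def2-SVP lowers the barrier, counted from the separated molecules, by 1.2 kcal/mol.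

What about a surrounding medium? We have two continuum models of acetonitrile on the board. At B3LYP-D3(BJ)/def2-SVP, in electronic energy, a conductor-like polarizable continuum model of acetonitrile in place of the gas phase raises the barrier, counted from the separated molecules, by 3.0 kcal/mol. At B3LYP-D3(BJ)/def2-SVP, in electronic energy, the SMD (solvation model based on density) continuum model of acetonitrile in place of the gas phase raises the barrier, counted from the separated molecules, by 1.8 kcal/mol. Toluene also comes with two models. At B3LYP-D3(BJ)/def2-SVP, in electronic energy, a conductor-like polarizable continuum model of toluene in place of the gas phase raises the barrier, counted from the separated molecules, by 1.7 kcal/mol. At B3LYP-D3(BJ)/def2-SVP, in electronic energy, the SMD (solvation model based on density) continuum model of toluene in place of the gas phase moves the barrier, counted from the separated molecules, by 0.1 kcal/mol: the two values count as about the same.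

Where does the step lead once it passes the saddle point? The path shows a reaction energy that comes to -57.0 kcal/mol between the minima at the two ends of the path, in electronic energy at B3LYP-D3(BJ)/def2-SVP in the gas phase. The same path shows a reaction energy that comes to -57.3 kcal/mol between the minima at the two ends of the path, in electronic energy at ωB97M-V/def2-TZVP//B3LYP-D3(BJ)/def2-SVP in the gas phase.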